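The forecaster saw the structures and the bonds that change. It saw no number from the calculation. I begin with the same drawing, and I read only what it shows. The reaction as drawn is `[nH]1c(nc2ncc([C@@](OC)([O-:9])[NH2+:8]CCC)nc2c1=O)N.c1c[c:7](=[O:1])[nH:6]cc1>>CO[C@]([OH:9])([NH:8]CCC)c1nc2c([nH]c(N)nc2nc1)=O.[c:7]1([OH:1])[n:6]cccc1`.

In kind, the step is a proton relay via 2-pyridone which converts a zwitterionic tetrahedral adduct into the neutral one.

What can I read off? The substrate has a tetrahedral carbon at its reacting centre. That carbon bears O9, N8, a methoxy group and the fused ring system. O9 carries a negative charge. N8 carries a positive charge, a propyl chain and two hydrogens, and one of those is H8. The pyridone is a six-membered ring. N6 bears H6. C7 bears O1 through a double bond. Two bonds form: O9-H6 and H8-O1. Two bonds break: N8-H8 and N6-H6. In the products, O9 bears the former H6 and O1 bears the former H8. Neither product carries a formal charge. That much is fixed, so I move on to the forecast.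

The forecaster reasoned that the charge separation in the substrate should be very costly. It reasoned that neutralising those charges should release far more energy than the pyridone's tautomer change would cost. It expected a low barrier from this. It expected little heavy-atom motion, with the oxygen and the nitrogen on one carbon. The forecaster assumed that the free energy correction would change the barrier little. The forecaster judged the alkoxide oxygen to be the strongest base present. It expected H6 to be nearly delivered to O9 in the transition structure. It reasoned that the ring would then pull H8 off N8. It expected N8-H8 to be clearly stretched at that point.

Now I open the calculation.

The energies and coordinates stem from OrbMol v2, a neural network potential. For all that follows, the zero is the minimum at the start of the path, with gas-phase free energy (low modes after Grimme, at 298 K and 1 atm), unless noted; in that minimum the molecules lie together as one complex.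

How high is the climb? I commit to one value. The computation returns a barrier that comes to 1.3 kcal/mol. The blind guess of 3.0 kcal/mol for the barrier proved 1.7 kcal/mol too high. One starting conformer underlies the barrier.

Next comes a -5.3 kcal/mol reaction energy from the first minimum to the last, the products staying together as one complex.

Now the geometry, one bond at a time. I begin with the pyridone. N6-H6 breaks, and the computed structures have N6-H6 measuring 1.05 Å at the path's reactant end and an N6-H6 distance of 1.12 Å at the saddle point. H8-O1 forms, and here I find H8-O1 measuring 1.21 Å at the saddle and an H8-O1 distance of 1.00 Å at the path's product end.

Lengths are one measure, and I want a second one. The bond orders are Wiberg values, by GFN2-xTB. On the pyridone I find N6-H6 with a bond order of 0.65 at the transition state, H8-O1 with a bond order of 0.43 and O1-C7 with a bond order of 1.34.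

I leave the ring and turn to the substrate. O9-H6 forms. The optimised structures have an O9-H6 distance of 0.99 Å at the end of the path and an O9-H6 distance of 1.42 Å at the saddle. The forecast of 1.12 Å for O9-H6 proved 0.30 Å too short. Set beside the bond forming on the pyridone, H8-O1 in the transition structure, 1.21 Å, is shorter than O9-H6, 1.42 Å. In bond order I find O9-H6 with a bond order of 0.23 in the transition state.

One bond remains, and I take it now. N8-H8 breaks. Its bond order gives N8-H8 with a bond order of 0.44. The computed geometries have N8-H8 measuring 1.05 Å at the reactant end and an N8-H8 distance of 1.29 Å in the transition structure. The guess of 1.15 Å for N8-H8 came out 0.14 Å too short. The potential aims to copy ωB97M-V in def2-TZVPD. To agree with DFT on like steps, the energy of the saddle point was lowered by three tenths of a kcal/mol.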